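At the reactant end of the path the two partners stand as drawn, and the step reads `C[N:9](C)C.C1C[CH:1]([F:4])C1>>C[N+:9](C)(C)[CH:1]1CCC1.[F-:4]`. The step drawn here, read from left to right, is a Menshutkin reaction (an amine with an alkyl halide).

The first partner is a neutral amine: N9 carries three methyl groups. The second partner is a neutral ring of four carbons with one fluorine on it. C1 is the ring carbon that bears F4, and its four neighbours on the left are F4, a hydrogen and two ring carbons. On the right, F4 has gone from that list and N9 has taken its place. N9 now carries the three methyl groups and C1, and the fragment that holds them is drawn as a cation. F4 stands alone, drawn as an anion. The methyl groups and the other ring carbons are drawn the same on both sides.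

Two bonds change in the same step: N9-C1 forms and C1-F4 breaks. Both of them meet at C1.

Energies and bond orders now come in. Barriers are counted from the complex of the two partners; unless something else is named they are given in electronic energy, in a conductor-like polarizable continuum model of acetonitrile, at B3LYP-D3(BJ)/ma-def2-SVP (with p functions on hydrogen); the geometries were optimised in that medium too. The bond orders are of Wiberg's kind, in the IAO basis and the charges are IAO charges.

The atoms to watch on the climb are N9 and F4, each measured from C1. In the calculation, 26% into the stretch of the path in which the bonds change, the electronic energy at B3LYP-D3(BJ)/ma-def2-SVP (with p functions on hydrogen) in a conductor-like polarizable continuum model of acetonitrile stands at 21.8 kcal/mol above the complex of the two partners; N9-C1 is 2.42 Å long (bond order 0.14), C1-F4 is 1.77 Å long (0.54).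

Do the two bonds change together, or one after the other? Along the path C1-F4 changes before N9-C1. C1-F4 reaches half of its change at 37% of the stretch of the path in which the bonds change, and N9-C1 reaches half of its change at 58% of that stretch.

Where does the transition state lie? The transition state comes at 47% of that stretch. The two forming and breaking bonds have made 50% of their change in bond order at the transition state, on average: by that measure (under 40% early, over 60% late) it is central; where it lies on the way, in per cent of the stretch, is another measure.

Which of the two bonds has come further at that saddle point? At the transition state, N9-C1 is less advanced than C1-F4.

How high does the transition state stand? The calculation arrives at a 26.5 kcal/mol barrier in electronic energy above the complex of the two partners at B3LYP-D3(BJ)/ma-def2-SVP (with p functions on hydrogen) in a conductor-like polarizable continuum model of acetonitrile. Beside it stands a 33.3 kcal/mol barrier in electronic energy above the complex of the two partners at ωB97M-V/def2-TZVP//B3LYP-D3(BJ)/ma-def2-SVP (with p functions on hydrogen) in a conductor-like polarizable continuum model of acetonitrile.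

The path runs in one stage. The two distances to read once more are N9-C1 and C1-F4, on the far side of the saddle point. On the computed path, 99% into the stretch of the path in which the bonds change, the electronic energy at B3LYP-D3(BJ)/ma-def2-SVP (with p functions on hydrogen) in a conductor-like polarizable continuum model of acetonitrile stands at 6.0 kcal/mol above the complex of the two partners; N9-C1 is 1.69 Å long (bond order 0.81), C1-F4 is 2.53 Å long (0.03).

The point at 99% of that stretch is not the path's end: its energy stands 14.7 kcal/mol above the minimum at the product end of the path. The step as a whole has a reaction energy in electronic energy between the minima at the two ends of the path at B3LYP-D3(BJ)/ma-def2-SVP (with p functions on hydrogen) in a conductor-like polarizable continuum model of acetonitrile that comes to -8.7 kcal/mol.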